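`C1CC1[N+:3](=[CH2:7])[O-:5].O=C1OC[CH:9]=[CH:8]1`

Let us draw the ring in which everything happens: five reacting atoms, C7, N3, O5, C8 and C9, closed into a ring at the transition state, in the exo arrangement. Three of them come from `C1CC1[N+:3](=[CH2:7])[O-:5]`, where N3 carries a cyclopropyl group, a formal positive charge, a double bond to the methylene carbon C7 and a single bond to the negatively charged O5. The other two come from `O=C1OC[CH:9]=[CH:8]1`, a five-membered lactone whose ring double bond joins C8 and C9; C8 is the carbon next to the carbonyl group, C9 the one next to the ring methylene. The product is `O=C1OC[C@H:9]2[CH2:7][N:3](C3CC3)[O:5][C@@H:8]12`, in which the lactone shares the C8 and C9 edge with a new ring.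

We can read the bookkeeping straight off the drawings. Two bonds form: C7-C9 forms and O5-C8 forms. C7-N3 drops to a single bond, and C9-C8 drops to a single bond as well. The formal charges on N3 and O5 are gone in the product.

That leaves us with questions the drawings cannot settle. Where on the path does the transition state lie? How high is it? And do the carbon-carbon bond and the carbon-oxygen bond close in one motion, or one after the other?

Before we walk along the path we fix our conventions. On energies, energies are given in electronic energy at B3LYP-D3(BJ)/def2-SVP in the gas phase, unless something else is named, and a barrier is counted from the complex of the two partners. On bonding, the bond orders are of Wiberg's kind, in the IAO basis.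

We start at the reactant end and look at the two gaps that have to close, the one between the methylene carbon and C9 and the one between the oxygen and C8. In the calculation, 1% into the stretch of the path in which the bonds change, the electronic energy at B3LYP-D3(BJ)/def2-SVP in the gas phase stands at 3.3 kcal/mol above the complex of the two partners; C7-C9 is 2.73 Å long (bond order 0.06), O5-C8 is 2.58 Å long (0.05).

The next thing to look at is the top of the profile, with the same two gaps in view and an eye on what each bond order has become. There, 49% into that stretch the energy stands at 13.3 kcal/mol; C7-C9 is 2.00 Å long (bond order 0.51), O5-C8 is 2.20 Å long (0.32).

Where is the saddle point itself on this scale? As computed, the transition state comes at 48% of the stretch of the path in which the bonds change.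

Now the height. For the climb to that saddle point the path's own level yields a 13.3 kcal/mol barrier in electronic energy above the complex of the two partners at B3LYP-D3(BJ)/def2-SVP in the gas phase. A single-point energy on the same geometries puts beside it a 17.2 kcal/mol barrier in electronic energy above the complex of the two partners at ωB97M-V/def2-TZVP//B3LYP-D3(BJ)/def2-SVP in the gas phase.

What remains on our board is the question of sequence for the two new bonds. As for that, along the path C7-C9 changes before O5-C8.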